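The starting structure, `C[CH:4]1[NH:1][C:8](=O)[NH:5]1`, is a ring of four atoms: two nitrogens, N1 and N5, each bearing a hydrogen, a carbonyl carbon C8 between them, and a carbon C4 that carries a methyl group and a hydrogen. N1 is bonded to both C4 and C8, and so is N5. Cutting the ring across opposite sides gives two fragments. C4-N5 breaks and N1-C8 breaks. C4 stays with N1, and C4-N1 rises to a double bond in an imine; C8 stays with N5 and its oxygen, and N5-C8 rises to a double bond in `N=C=O`. Written out, the reaction is `C[CH:4]1[NH:1][C:8](=O)[NH:5]1>>[H]/[N:1]=[CH:4]/C.O=[C:8]=[NH:5]`.

The fork lies in the imine alone. Path 1 delivers `[H]/[N:1]=[CH:4]/C`, in which the hydrogen on N1 and the methyl group on C4 stand on opposite sides of the new double bond. Path 2 delivers `[H]/N=C\C`, in which they stand on the same side. The bonds that change are identical in both, and in both the reacting atoms form a ring of four at the transition state.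

From the structures alone, a forecaster reasoned that the transition states would already carry much of the new double bond and should feel the difference between the two imine geometries. It thought that a hydrogen on nitrogen takes up more room than a lone pair, and that the arrangement with this hydrogen beside the methyl group should be the less comfortable one. The forecaster judged that this penalty would be small and would appear at the transition state at about its product value. The forecaster expected that path 1 would have the lower barrier, by a small margin.

A word on conventions: barriers are counted from the minimum at the reactant end of the path; unless something else is named they are given in electronic energy, in the gas phase, at ωB97M-V/def2-TZVP//B3LYP-D3(BJ)/def2-SVP. On the ranking, the blind forecast that path 1 would have the lower barrier does not hold: the barrier in electronic energy above the minimum at the reactant end of the path at ωB97M-V/def2-TZVP//B3LYP-D3(BJ)/def2-SVP in the gas phase on path 1, 44.7 kcal/mol, is higher than that on path 2, 41.2 kcal/mol. As to the size of the difference, the blind forecast of 1.5 kcal/mol for the gap by which path 1 would lie below the other, both barriers taken in electronic energy above the minimum at the reactant end of the path at ωB97M-V/def2-TZVP//B3LYP-D3(BJ)/def2-SVP in the gas phase, came out 5.0 kcal/mol too large.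

The geometries of the two saddle points can now be followed in turn. The optimised transition structure has lengths of 2.23 Å for C4-N5 and 1.58 Å for N1-C8 at the transition state of path 1. For how far each bond has come, bond orders are Wiberg bond orders in the IAO basis, at B3LYP-D3(BJ)/def2-SVP. In these terms, C4-N5 stands at 71% of its change in bond order at the transition state of path 1, and N1-C8 stands at 33% of its change in bond order. Turning to the other imine geometry, the calculation finds lengths of 2.18 Å for C4-N5 and 1.54 Å for N1-C8 at the transition state of path 2. There C4-N5 stands at 65% of its change in bond order, while N1-C8 stands at 28% of its change in bond order. Within each path the sequence of the two cleavages is the same: at the transition state of path 1, C4-N5 is further along than N1-C8, and at the transition state of path 2, C4-N5 is further along than N1-C8. On the location along the path, the transition state is central in both paths.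

What sets the two saddle points apart can be asked one bond at a time. For the bond between the methyl-bearing carbon and its departing nitrogen, C4-N5 at the transition state of path 1, 2.23 Å, is longer than that bond at the transition state of path 2, 2.18 Å, and the share of its change in bond order that C4-N5 has made at the transition state of path 1, 71%, is larger than that at the transition state of path 2, 65%. For the bond to the carbonyl carbon, N1-C8 at the transition state of path 1, 1.58 Å, is longer than that bond at the transition state of path 2, 1.54 Å, whereas the share of its change in bond order that N1-C8 has made at the transition state of path 1, 33%, and that at the transition state of path 2, 28%, are about the same.

The product side is the next question, given the role that the imine geometries played in the reasoning from structure. The reaction energy in electronic energy between the minima at the two ends of the path at ωB97M-V/def2-TZVP//B3LYP-D3(BJ)/def2-SVP in the gas phase on path 1, 11.3 kcal/mol, and that on path 2, 11.8 kcal/mol, are about the same.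

A second pair of values can be set beside these. One of them is a barrier on path 1 of 42.6 kcal/mol in electronic energy above the minimum at the reactant end of the path at B3LYP-D3(BJ)/def2-SVP in the gas phase. Its counterpart is a barrier on path 2 of 39.1 kcal/mol in electronic energy above the minimum at the reactant end of the path at B3LYP-D3(BJ)/def2-SVP in the gas phase.

What the calculation does establish is limited to the two paths examined: the barrier in electronic energy above the minimum at the reactant end of the path at ωB97M-V/def2-TZVP//B3LYP-D3(BJ)/def2-SVP in the gas phase of path 2 lies 3.5 kcal/mol below that of path 1, and path 2 is favoured over path 1, of the paths computed.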